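`COC[N:7]=[N+:9]=[N-:6].COC(OC)[C:1]#[CH:8]`

The ring in which the bonds change holds five atoms: N7, N9 and N6 of the azide, and C1 and C8 of the alkyne. The reaction as drawn is `COC[N:7]=[N+:9]=[N-:6].COC(OC)[C:1]#[CH:8]>>COC[n:7]1[n:9][n:6][cH:8][c:1]1C(OC)OC`. The step drawn here, read from left to right, is a 1,3-dipolar cycloaddition of an azide to an alkyne.

In the azide `COC[N:7]=[N+:9]=[N-:6]`, the nitrogen chain runs N7, N9, N6; N9 carries the formal positive charge, N6 the formal negative charge, and N7 is bonded to a methylene carbon that leads on to a methoxy group. N6 and N7 are the ends of the chain and N9 is its centre, so N9 takes part in neither new bond. In the alkyne `COC(OC)[C:1]#[CH:8]`, C1 and C8 are joined by a triple bond; C8 is the terminal carbon and bears a hydrogen, while C1 bears a carbon with two methoxy groups. In the product `COC[n:7]1[n:9][n:6][cH:8][c:1]1C(OC)OC`, N7-C1 and N6-C8 are new bonds, and N7 and C1 are the neighbouring ring atoms that hold the two substituents. N7-N9, N9-N6 and C1-C8 remain in the ring. The two new bonds join the open chain and the alkyne into a five-membered ring of three nitrogens and two carbons, with C8 still carrying its hydrogen.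

The drawn structures leave the energies and the progress of these bonds open. In what comes, unless something else is named, an energy here is an electronic energy at B3LYP-D3(BJ)/def2-SVP in the gas phase and a barrier is counted from the complex of the two partners. For the bonds, bond orders are Wiberg bond orders in the IAO basis and charges are IAO charges.

Where along the path does the transition state lie? The transition state comes at 32% of the stretch of the path in which the bonds change. Attention goes to the pairs N7 with C1 and N6 with C8: 32% into the stretch of the path in which the bonds change, the electronic energy at B3LYP-D3(BJ)/def2-SVP in the gas phase stands at 17.8 kcal/mol above the complex of the two partners; N7-C1 is 2.19 Å long (bond order 0.27), N6-C8 is 2.16 Å long (0.31).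

How high is the barrier? The calculation gives a barrier of 17.8 kcal/mol at B3LYP-D3(BJ)/def2-SVP in the gas phase, in electronic energy, above the complex of the two partners, and beside it stands a barrier of 21.8 kcal/mol at ωB97M-V/def2-TZVP//B3LYP-D3(BJ)/def2-SVP in the gas phase, in electronic energy, above the complex of the two partners.

How far have the two forming bonds come at this saddle point? At the transition state the two forming bonds stand, on average, at 22% of their change in bond order; under 40% counts as early and over 60% as late, so it is early; the per cent of the stretch measures something else, the place on the way. The path has a single stage.

The same two pairs, N7 with C1 and N6 with C8, are worth a look again: 77% into the stretch of the path in which the bonds change, the electronic energy at B3LYP-D3(BJ)/def2-SVP in the gas phase stands at 20.9 kcal/mol below the complex of the two partners; N7-C1 is 1.74 Å long (bond order 0.88), N6-C8 is 1.59 Å long (1.03). Here, the point at 77% of that stretch is not the path's end: its energy stands 47.9 kcal/mol above the minimum at the product end of the path. For the whole step, the calculation finds a reaction energy of -68.8 kcal/mol at B3LYP-D3(BJ)/def2-SVP in the gas phase, in electronic energy, between the minima at the two ends of the path.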